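Look at the bonds with me. In `C[O:4][CH:5](O)[CH2:6][C:7]#N` the methoxy oxygen O4 sits on C5, C5 carries a hydroxyl group and is joined to the methylene carbon C6, and C6 holds the cyano carbon C7. To reach `O[CH:5]=[CH2:6]` and `C[O:4][C:7]#N`, O4-C7 forms, C6-C7 breaks and C5-O4 breaks, while C5-C6 rises to a double bond. How many atoms take part? Four: O4, C5, C6 and C7, and at the saddle point these reacting atoms form a ring of four atoms. In effect the methoxy oxygen and the cyano carbon leave neighbouring carbons and join each other, and one molecule becomes two.

You now want a height for this saddle point, and a height needs a convention. Here it is: barriers are counted from the minimum at the reactant end of the path; unless something else is named they are given in electronic energy, in the gas phase, at B3LYP-D3(BJ)/def2-SVP. The saddle point and the minima on both sides of it were optimised there, and each further level is a single point on those geometries.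

What is open, then? How does the barrier move when you keep the geometries and change the level? Which way does each change go, and by how much?

Take the shifts one level at a time, starting with the level closest in name to the geometry's own. According to the calculation, going from B3LYP-D3(BJ)/def2-SVP to B3LYP/def2-SVP//B3LYP-D3(BJ)/def2-SVP, in electronic energy in the gas phase, moves the barrier, counted from the minimum at the reactant end of the path, by 0.5 kcal/mol, which counts as about the same. Next, change both parts of the name. Here going from B3LYP-D3(BJ)/def2-SVP to M06-2X/def2-TZVP//B3LYP-D3(BJ)/def2-SVP, in electronic energy in the gas phase, raises the barrier, counted from the minimum at the reactant end of the path, by 9.4 kcal/mol. And the remaining level? In that case going from B3LYP-D3(BJ)/def2-SVP to ωB97M-V/def2-TZVP//B3LYP-D3(BJ)/def2-SVP, in electronic energy in the gas phase, raises the barrier, counted from the minimum at the reactant end of the path, by 6.3 kcal/mol.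

Now you are ready for the barriers themselves, in the same order of levels. For this step, on the geometries optimised at B3LYP-D3(BJ)/def2-SVP, the saddle point's and those of the minima on both sides, the barrier in electronic energy above the minimum at the reactant end of the path in the gas phase comes to 67.7 kcal/mol at B3LYP-D3(BJ)/def2-SVP, 67.2 kcal/mol at B3LYP/def2-SVP, 77.1 kcal/mol at M06-2X/def2-TZVP and 74.0 kcal/mol at ωB97M-V/def2-TZVP.

What about the energy of the two products against the starting molecule? At the geometry's own level the step has a reaction energy of 24.9 kcal/mol in electronic energy between the minima at the two ends of the path at B3LYP-D3(BJ)/def2-SVP in the gas phase. The single point beside it yields a reaction energy of 23.2 kcal/mol in electronic energy between the minima at the two ends of the path at B3LYP/def2-SVP//B3LYP-D3(BJ)/def2-SVP in the gas phase. Then comes a reaction energy of 28.1 kcal/mol in electronic energy between the minima at the two ends of the path at M06-2X/def2-TZVP//B3LYP-D3(BJ)/def2-SVP in the gas phase. The list closes with a reaction energy of 28.1 kcal/mol in electronic energy between the minima at the two ends of the path at ωB97M-V/def2-TZVP//B3LYP-D3(BJ)/def2-SVP in the gas phase.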